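`O=[C:1]=[CH:5]Br.C[Si](C)(C)CC[CH:3]=[O:9]`

Bromine sits on C5, the terminal carbon of the ketene, and C5 also bears one hydrogen. Next to it stands C1, the central ketene carbon, which carries the ketene oxygen. In the aldehyde, C3 bears O9, one hydrogen and a two-carbon chain that ends in a trimethylsilyl group. The reaction as drawn is `O=[C:1]=[CH:5]Br.C[Si](C)(C)CC[CH:3]=[O:9]>>C[Si](C)(C)CC[C@H:3]1[C@@H:5](Br)[C:1](=O)[O:9]1`. The step drawn here, read from left to right, is a [2+2] cycloaddition of a ketene with a carbonyl compound to a beta-lactone. C5-C3 forms and C1-O9 forms, while C5-C1 drops to a single bond and C3-O9 drops to a single bond. The product `C[Si](C)(C)CC[C@@H]1OC(=O)[C@@H]1Br` holds a four-membered ring.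

From the structures one would expect O9 to attack the electrophilic carbon C1 in a polar step. The forecaster reasoned that bromine on C5 would make C1 more electrophilic and pull the barrier below that of a plain ketene. The forecaster judged that the distant silyl group would be electronically innocent. The absence of a Lewis acid to activate the ketene should keep the barrier up. The forecaster reasoned that two double bonds giving way to two new sigma bonds should release energy, and it expected the four-membered ring to eat into that gain.

For everything below, barriers are counted from the separated molecules; unless something else is named they are given in electronic energy, in the gas phase, at ωB97M-V/def2-TZVP//B3LYP-D3(BJ)/def2-SVP. The calculation gives the step a 17.1 kcal/mol barrier in electronic energy above the separated molecules at ωB97M-V/def2-TZVP//B3LYP-D3(BJ)/def2-SVP in the gas phase. The blind forecast of 24.0 kcal/mol for the barrier in electronic energy above the separated molecules at ωB97M-V/def2-TZVP//B3LYP-D3(BJ)/def2-SVP in the gas phase came out 6.9 kcal/mol too high.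

The same saddle point can be quoted in other kinds of energy. Zero-point energy brings an 18.3 kcal/mol barrier in electronic energy with zero-point energy above the separated molecules at ωB97M-V/def2-TZVP//B3LYP-D3(BJ)/def2-SVP in the gas phase. Enthalpy comes next, with a 17.8 kcal/mol barrier in enthalpy above the separated molecules at ωB97M-V/def2-TZVP//B3LYP-D3(BJ)/def2-SVP in the gas phase. The free energy of activation is the difference in Gibbs free energy between the saddle point and the starting molecules at a given temperature and standard state, the quantity that enters the rate constant of transition state theory. The harmonic treatment yields a 30.8 kcal/mol barrier in free energy (harmonic, 1 atm) above the separated molecules at ωB97M-V/def2-TZVP//B3LYP-D3(BJ)/def2-SVP in the gas phase. At the other standard state, the harmonic treatment yields a 29.0 kcal/mol barrier in free energy (harmonic, 1 M) above the separated molecules at ωB97M-V/def2-TZVP//B3LYP-D3(BJ)/def2-SVP in the gas phase. Low modes after Grimme lead to a 31.9 kcal/mol barrier in free energy (low modes after Grimme, 1 atm) above the separated molecules at ωB97M-V/def2-TZVP//B3LYP-D3(BJ)/def2-SVP in the gas phase. That treatment at the other standard state leads to a 30.0 kcal/mol barrier in free energy (low modes after Grimme, 1 M) above the separated molecules at ωB97M-V/def2-TZVP//B3LYP-D3(BJ)/def2-SVP in the gas phase.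

The level of theory is the next thing to vary. With the saddle point and the minima on both sides kept as optimised at B3LYP-D3(BJ)/def2-SVP, the barrier in electronic energy above the separated molecules in the gas phase comes to 13.3 kcal/mol at B3LYP-D3(BJ)/def2-SVP, 16.0 kcal/mol at M06-2X/6-31G(d), 12.3 kcal/mol at PBE0-D3(BJ)/def2-TZVP and 17.1 kcal/mol at ωB97M-V/def2-TZVP. Measured from the geometry's own level, in electronic energy in the gas phase, the change from B3LYP-D3(BJ)/def2-SVP to M06-2X/6-31G(d)//B3LYP-D3(BJ)/def2-SVP raises the barrier, counted from the separated molecules, by 2.7 kcal/mol. Next, in electronic energy in the gas phase, the change from B3LYP-D3(BJ)/def2-SVP to PBE0-D3(BJ)/def2-TZVP//B3LYP-D3(BJ)/def2-SVP moves the barrier, counted from the separated molecules, by 1.0 kcal/mol, which counts as about the same.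

Solvent comes last. Going from the gas phase to a conductor-like polarizable continuum model of acetonitrile at B3LYP-D3(BJ)/def2-SVP, in electronic energy, moves the barrier, counted from the separated molecules, by 0.2 kcal/mol, which counts as about the same, and going from the gas phase to the SMD (solvation model based on density) continuum model of acetonitrile at B3LYP-D3(BJ)/def2-SVP, in electronic energy, moves the barrier, counted from the separated molecules, by 0.5 kcal/mol, which counts as about the same. Going from the gas phase to a conductor-like polarizable continuum model of toluene at B3LYP-D3(BJ)/def2-SVP, in electronic energy, moves the barrier, counted from the separated molecules, by 0.2 kcal/mol, which counts as about the same, and going from the gas phase to the SMD (solvation model based on density) continuum model of toluene at B3LYP-D3(BJ)/def2-SVP, in electronic energy, moves the barrier, counted from the separated molecules, by 0.1 kcal/mol, which counts as about the same.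

Where does the step lead? The path has a reaction energy in electronic energy between the minima at the two ends of the path at ωB97M-V/def2-TZVP//B3LYP-D3(BJ)/def2-SVP in the gas phase that comes to -31.4 kcal/mol. The geometry's own level shows a reaction energy in electronic energy between the minima at the two ends of the path at B3LYP-D3(BJ)/def2-SVP in the gas phase that comes to -28.2 kcal/mol. The two sides have a reaction energy in electronic energy between the separate, relaxed molecules of the two sides at ωB97M-V/def2-TZVP//B3LYP-D3(BJ)/def2-SVP in the gas phase that comes to -38.3 kcal/mol. The blind forecast of -25.0 kcal/mol for the reaction energy in electronic energy between the separate, relaxed molecules of the two sides at ωB97M-V/def2-TZVP//B3LYP-D3(BJ)/def2-SVP in the gas phase came out 13.3 kcal/mol too high.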